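`CC(C)[C:1]1=[CH:2][CH2:6][C:4](=[O:8])[C@@H:5]1C`

Start with the ring and what hangs on it. The reactant is a five-membered ring that holds a ketone. C4 is the carbonyl carbon and carries O8. One neighbour of C4 is C5, which bears a methyl group and one hydrogen and is drawn with a fixed configuration. The other neighbour is C6, a plain methylene with two hydrogens and no other group. C5 is bonded to C1, which bears an isopropyl group and no hydrogen. C6 is bonded to C2, which bears one hydrogen. C1 and C2 share the ring's double bond, so that double bond stands opposite the carbonyl carbon. The whole step as drawn is `CC(C)[C:1]1=[CH:2][CH2:6][C:4](=[O:8])[C@@H:5]1C>>CC(C)/[C:1]([CH:2]=[CH2:6])=[CH:5]\C.[C-:4]#[O+:8]`. The step drawn here, read from left to right, is a cheletropic loss of carbon monoxide from a cyclic ketone to a diene.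

Two bonds break, C6-C4 and C5-C4, and C4 leaves with O8. C4-O8 is drawn double on the left and triple on the right. C6-C2 rises to a double bond. C1-C5 rises to a double bond. C2-C1 drops to a single bond. That leaves the diene `[CH2:6]=[CH:2]/[C:1](=[CH:5]/C)C(C)C` beside carbon monoxide. No hydrogen moves in the drawing: C2 and C5 keep one each and C6 keeps two. The isopropyl group stays on C1 and the methyl group stays on C5. The double bond between C1 and C5 is drawn with a defined geometry.

What should happen? The forecaster reasoned that the step would be thermally allowed and concerted. It expected one transition state on a path of a single stage, with both bonds lengthening in the same event. It expected no discrete biradical or acyl intermediate along the way. The forecaster argued that the two breaking bonds would differ. Stretching C5-C4 should place developing radical character on the carbon with the methyl group, and that carbon should hold it better than an unsubstituted methylene would. The methyl group might also add some push toward cleavage. So the forecaster expected C5-C4 to run ahead of C6-C4 along the path, in a transition state that would still be concerted.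

The forecaster thought that breaking two carbon-carbon single bonds at once would be costly. It expected only a partial offset from the conjugation in the diene and from the strong triple bond in carbon monoxide. From that balance it guessed a value for the barrier. The forecaster assumed that the overall energy change would be neither strongly uphill nor strongly downhill, and it expected the transition state to sit roughly midway between reactant and products.

Now follow the atoms along the path. For the energies, the level is B3LYP-D3(BJ)/def2-SVP in the gas phase and the energies are given in electronic energy, unless something else is named; a barrier is counted from the minimum at the reactant end of the path. The bond orders are of Wiberg's kind, in the IAO basis. Where does the transition state lie? The transition state lies at 51% of the stretch of the path in which the bonds change. The climb to it comes out as a 52.4 kcal/mol barrier in electronic energy above the minimum at the reactant end of the path at B3LYP-D3(BJ)/def2-SVP in the gas phase. A second calculation gives a 55.1 kcal/mol barrier in electronic energy above the minimum at the reactant end of the path at ωB97M-V/def2-TZVP//B3LYP-D3(BJ)/def2-SVP in the gas phase. On the height of the climb, the blind forecast of 47.0 kcal/mol for the barrier in electronic energy above the minimum at the reactant end of the path at B3LYP-D3(BJ)/def2-SVP in the gas phase was 5.4 kcal/mol too low.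

The thing to look at in the molecule is the pair of bonds on C4, and here 51% into the stretch of the path in which the bonds change, the electronic energy at B3LYP-D3(BJ)/def2-SVP in the gas phase stands at 52.4 kcal/mol above the minimum at the reactant end of the path; C6-C4 is 2.12 Å long (bond order 0.41), C5-C4 is 2.10 Å long (0.41). Do these two bonds go one after the other? C6-C4 is half changed at 46% of the stretch of the path in which the bonds change, and C5-C4 is half changed at 46% of that stretch. At the transition state, C6-C4 and C5-C4 are about equally far along. The blind forecast that C5-C4 would change before C6-C4 along the path does not hold: along the path C6-C4 and C5-C4 change together. As for the place of the transition state on the path, the forecast that the transition state would be central holds: judged by how far the bond changes have come, the transition state is central. Over the whole path, the forecast that the path would run in one stage holds: the path has a single stage.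

Then look once more at the pair of bonds on C4 and at the energy that goes with them: 99% into the stretch of the path in which the bonds change, the electronic energy at B3LYP-D3(BJ)/def2-SVP in the gas phase stands at 37.1 kcal/mol above the minimum at the reactant end of the path; C6-C4 is 2.72 Å long (bond order 0.05), C5-C4 is 2.61 Å long (0.06). The point at 99% of that stretch is not the path's end: its energy stands 8.2 kcal/mol above the minimum at the product end of the path. The calculation finds a reaction energy in electronic energy between the minima at the two ends of the path at B3LYP-D3(BJ)/def2-SVP in the gas phase that comes to 28.9 kcal/mol. In electronic energy at this level, the step is more uphill than the forecaster assumed.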